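Looking at `CC[N:4]=[N+:1]=[N-:6].COC(=O)[C:5]#[C:8]C(F)(F)F>>CC[n:4]1[n:1][n:6][c:8](C(F)(F)F)[c:5]1C(=O)OC`, which bonds have to change, and how high is the barrier?

Two bonds have to be made, N4-C5 and N6-C8, and no bond has to be broken outright; N1-N4, N1-N6 and C5-C8 stay in place at a reduced order. Let us read that slowly off the structures. In the azide, three nitrogens stand in a row. N4 carries the ethyl group, N1 is the middle atom with a formal positive charge, and N6 is the bare end with a formal negative charge. N4 and N1 are joined by a double bond as drawn, and so are N1 and N6. In the alkyne, C5 and C8 share a triple bond. C5 carries the methyl ester group, and C8 carries the trifluoromethyl group.

Now look at the product. It holds a five-membered ring of three nitrogens and two carbons. Walk round it: N4, N1, N6, C8, C5, and then N4 again. Each end of the azide has gained a carbon of the alkyne as a neighbour: the nitrogen with the ethyl group is joined to the carbon with the ester group, and the bare nitrogen is joined to the carbon with the trifluoromethyl group. The ethyl, ester and trifluoromethyl groups come through the step untouched, each on the atom where it began. The product as drawn bears no formal charge on any atom.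

So the atoms are accounted for, and the remaining question is what it costs to reach the saddle point between these structures.

Energies are electronic, at B3LYP-D3(BJ)/def2-SVP; the barrier is counted from the complex of the two partners; each number in a solvent rests on single points at the gas-phase geometries and is set against the gas phase; 0.5 kcal/mol or less counts as about the same. The calculation gives a barrier of 15.4 kcal/mol in the gas phase. In the conductor-like model acetonitrile lowers the barrier by 0.1 kcal/mol and toluene leaves it unchanged to the tenth of a kcal/mol: both count as about the same as in the gas phase. In SMD acetonitrile lowers the barrier by 0.1 kcal/mol and toluene lowers it by 0.1 kcal/mol: both count as about the same as in the gas phase. The conductor-like model and SMD lie within 0.5 kcal/mol of each other in the barrier, for each solvent. The charges are IAO charges. The labelled atoms are N4, N1 and N6 of the azide and C5 and C8 of the alkyne, and the bonds that change at them are N4-C5 and N6-C8, which form, and N1-N4, N1-N6 and C5-C8, whose order goes down. At the transition state the labelled atoms bear 0.21 e less charge, signs aside, than at the reactant end of the path. Take 100 steps computed alike whose labelled atoms bear over 0.10 e less charge, signs aside, at the transition state: acetonitrile in the conductor-like model lowers the barrier in 31 of them, leaves it about the same in 36 and raises it in 33; this step is among the 36 with about the same barrier; in SMD acetonitrile leaves this step's barrier about the same.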